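In `C[O:2][C@@H:8](C)[CH2:3][O:7]N>>C[O:2][CH2:3][C@@H:8](C)[O:7]N`, C8-O7 and C3-O2 form, and C8-O2 and C3-O7 break. The bonds that change in this step: two carbon-oxygen bonds form and two carbon-oxygen bonds break; the members of its class, steps that start from one molecule, drawn from two public data sets and recomputed here, share this pattern. Of a structure only the changing bonds, and which of them have an atom in common, decide on membership; 9 non-hydrogen atoms is the largest member's size.

What is the reactant? The molecule `C[O:2][C@@H:8](C)[CH2:3][O:7]N` is a neutral open chain with no ring and no formal charge on any atom. Its carbon backbone has three atoms: a methyl group, then C8, then C3. Two oxygen substituents stand on the two neighbouring carbons C8 and C3, a methoxy group through O2 and an aminooxy group through O7.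

What does each reacting atom carry? C8 is a stereocentre, bonded to O2, C3, a methyl group and one hydrogen. C3 is a methylene carbon, bonded to O7 and C8. O2 has a methyl group as its second partner, and O7 has the nitrogen of the amino group as its second partner.

Which atoms react, and what do they form at the saddle point? The reacting atoms are two carbons and two oxygens. At the saddle point, O2, C8, O7 and C3 form a ring of four atoms.

What is new in the product? In `C[O:2][CH2:3][C@@H:8](C)[O:7]N`, the new bonds are C3-O2 and C8-O7: the methylene carbon C3 now bears the methoxy group, and the stereocentre C8 now bears the aminooxy group.

On geometries from B3LYP-D3(BJ)/def2-SVP throughout: electronic energies in the gas phase, with barriers from the minimum at the reactant end of the path. At B3LYP-D3(BJ)/def2-SVP this step's barrier is 78.7 kcal/mol, at ωB97M-V/def2-TZVP 84.9 kcal/mol: a move by +6.2 kcal/mol. Eight of ten of the 127 steps of its class computed alike show a move between +0.9 kcal/mol and +5.3 kcal/mol, with a median of +3.4 kcal/mol: this step lies over the upper end of that span. For a next step computed alike expect the barrier at ωB97M-V/def2-TZVP within 2.5 kcal/mol of its barrier at B3LYP-D3(BJ)/def2-SVP plus the class's median: in the class itself that held for eight of ten or more of the steps. This step's own barriers, 78.7 kcal/mol at B3LYP-D3(BJ)/def2-SVP and 84.9 kcal/mol at ωB97M-V/def2-TZVP, differ by 6.2 kcal/mol; the sum with the median, 82.1 kcal/mol, is 2.8 kcal/mol off, outside the allowance. This step is itself among the 127 steps counted.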